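`FC(F)(F)c1ccc([N:5]=[N+:8]=[N-:4])cc1.C[C:6]#[CH:9]`

What has to be made and what has to be broken among N5-C6, N4-C9, N5-N8, N8-N4 and C6-C9 in `FC(F)(F)c1ccc([N:5]=[N+:8]=[N-:4])cc1.C[C:6]#[CH:9]>>C[c:6]1[n:5](-c2ccc(C(F)(F)F)cc2)[n:8][n:4][cH:9]1`? The step drawn here, read from left to right, is a 1,3-dipolar cycloaddition of an azide to an alkyne.

Start with the two molecules on the left. One is an aryl azide, `[N-:4]=[N+:8]=[N:5]c1ccc(C(F)(F)F)cc1`: a benzene ring with the azide chain on one carbon and a trifluoromethyl group para to it. Follow the chain outward from the ring and you meet N5, bonded to the ring carbon, then N8, which carries the formal plus charge, then N4 at the end, which carries the formal minus charge. N5-N8 and N8-N4 are both drawn as double bonds. The other molecule is propyne, `[CH:9]#[C:6]C`. C6 bears the methyl group, C9 bears a hydrogen, and C6-C9 is the triple bond between them.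

What must be made? Two new bonds form: N5-C6 and N4-C9. And what is broken? Nothing outright: N5-N8, N8-N4 and C6-C9 all stay, each with its bond order going down. Which end of the azide meets which end of the alkyne? N5, the nitrogen bearing the aryl ring, bonds to C6, the carbon bearing the methyl group; N4, the end nitrogen, bonds to C9, the carbon bearing the hydrogen. At the saddle point the reacting atoms form a ring of five atoms.

The product is a triazole: a new five-membered ring of three nitrogens and two carbons, with no formal charges left. N5 bears the aryl ring, C6 the methyl group and C9 the hydrogen, while N8 and N4 bear nothing beyond the ring.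

Electronic energies in the gas phase, barriers from the separated molecules; both levels on geometries from B3LYP-D3(BJ)/def2-SVP. At B3LYP/def2-SVP this step's barrier is 19.7 kcal/mol, at B3LYP-D3(BJ)/def2-SVP 14.0 kcal/mol: a move by -5.7 kcal/mol. Its class, 131 steps computed alike, has a median of -6.6 kcal/mol for that change, with eight of ten from -8.0 kcal/mol to -5.2 kcal/mol: this step lies inside that span. For a next step of this class computed alike: add the class's median to the barrier at B3LYP/def2-SVP and allow for 1.4 kcal/mol: in eight of ten or more of these steps the sum lay that near the barrier at B3LYP-D3(BJ)/def2-SVP. For this step too the sum came within the allowance: 13.1 kcal/mol, 0.9 kcal/mol from its barrier at B3LYP-D3(BJ)/def2-SVP; without the median added the miss is 5.7 kcal/mol; this step is itself among the 131 steps counted.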